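`C/[N:6]=[C:7](\O)O[CH2:1][C:3]#N`

The bonds to be made and broken lie among the labelled atoms C1, C3, N6 and C7 in `C/[N:6]=[C:7](\O)O[CH2:1][C:3]#N>>C[N:6]([C:3]#N)[C@:7]1(O)O[CH2:1]1`. In this step, as in every member of its class, a carbon-carbon bond forms, a carbon-nitrogen bond forms, a carbon-carbon bond breaks and a carbon-nitrogen double bond becomes a single bond; the members are steps that start from one molecule, all from a public data set and recomputed here. Of a structure only the changing bonds, and which of them have an atom in common, decide on membership; 10 non-hydrogen atoms is the largest member's size. The starting material is an open chain. At one end a methyl group is bonded to N6, and N6 is doubly bonded to C7. C7 also carries a hydroxyl group and an oxygen that links it to the methylene carbon C1. C1 is bonded to C3, the carbon of a cyano group, which ends the chain with its carbon-nitrogen triple bond. The cyano group has to change partners: C1-C3 breaks, and C3 becomes attached to N6 through the new bond N6-C3. C1, freed of the cyano group, closes onto C7 through the new bond C1-C7, and C7-N6 drops to a single bond. At the saddle point C1, C3, N6 and C7 form a ring of four atoms. The product holds a three-membered ring of C1, C7 and the oxygen. In it C7 carries the hydroxyl group and N6, and C1 is a ring methylene group. N6 now bears the methyl group, the cyano group and C7 through three single bonds. Measured from the minimum at the reactant end of the path, the two barriers share one level, B3LYP-D3(BJ)/def2-SVP in the gas phase, which also gave geometries and harmonic frequencies; in this class one molecule passes through the saddle point. The zero-point energy is the vibrational energy left at absolute zero; the saddle point's share less the starting point's is added to the electronic barrier. A correction of -1.9 kcal/mol leads from this step's barrier of 80.2 kcal/mol in electronic energy to 78.3 kcal/mol with zero-point energy. 99 of this class's steps give a median correction of -2.4 kcal/mol; their middle four fifths span -3.3 kcal/mol to -1.5 kcal/mol; the step told here lies inside that range. For a further step of the class: its electronic barrier less 2.4 kcal/mol, margin 0.9 kcal/mol: enough in at least four of five counted steps. Checked on this step itself: 77.8 kcal/mol from the rule, 78.3 kcal/mol from the calculation, a distance of 0.5 kcal/mol, inside the margin.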